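`COC(=O)[C@@:10]12[N:1]=[N:2][C@@H:7]([N:3]=[N:6]1)[C:8](C)=[C:4]2SC`

Let us start with what sits at the two bridgeheads on the board. C10 carries the ester group, and C7 carries a hydrogen. Next to them, C4 bears the methylthio group and C8 bears a methyl group, with a double bond drawn between C4 and C8. Here is the step: `COC(=O)[C@@:10]12[N:1]=[N:2][C@@H:7]([N:3]=[N:6]1)[C:8](C)=[C:4]2SC>>COC(=O)[c:10]1[n:1][n:2][cH:7][c:8](C)[c:4]1SC.[N:3]#[N:6]`.

The step drawn here, read from left to right, is a retro-Diels-Alder loss of dinitrogen from the bicyclic adduct of an azine and an alkyne.

The bonds C10-N6 and N3-C7 break, N3 and N6 leave as dinitrogen, and C10, N1, N2, C7, C8 and C4 remain as a six-membered ring.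

How high should the climb be? From the structures one would expect a low barrier. The forecaster reasoned that both bridgehead carbons were pulled away from their preferred geometry. It thought that the forming ring would already gain stabilization at the transition state. The forecaster expected the bond strength gained in N6-N3 to compensate for the two weakening carbon-nitrogen bonds. It also expected a strongly downhill reaction from three gains: release of tension in the bicycle, the new six-membered ring and the dinitrogen triple bond.

We now need an energy, and energies are given in electronic energy at ωB97M-V/def2-TZVP//B3LYP-D3(BJ)/def2-SVP in the gas phase and a barrier is counted from the reactant at its lowest located minimum, unless something else is named. For the climb, the calculation finds a barrier that comes to 2.6 kcal/mol above the reactant at its lowest located minimum, in electronic energy at ωB97M-V/def2-TZVP//B3LYP-D3(BJ)/def2-SVP in the gas phase. The blind forecast of 17.0 kcal/mol for the barrier in electronic energy above the reactant at its lowest located minimum at ωB97M-V/def2-TZVP//B3LYP-D3(BJ)/def2-SVP in the gas phase lies 14.4 kcal/mol over the calculated value.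

Now we walk through the kinds of energy on the board. With zero-point energy in the count, we write down a barrier that comes to 1.8 kcal/mol above the reactant at its lowest located minimum, in electronic energy with zero-point energy at ωB97M-V/def2-TZVP//B3LYP-D3(BJ)/def2-SVP in the gas phase.

The enthalpy of activation is the heat content of the saddle point minus that of the reactant, with zero-point and thermal vibrational energy included. Our next entry is a barrier that comes to 1.8 kcal/mol above the reactant at its lowest located minimum, in enthalpy at ωB97M-V/def2-TZVP//B3LYP-D3(BJ)/def2-SVP in the gas phase.

The free energy column opens with a barrier that comes to 1.8 kcal/mol above the reactant at its lowest located minimum, in free energy (harmonic, 1 atm) at ωB97M-V/def2-TZVP//B3LYP-D3(BJ)/def2-SVP in the gas phase. The barrier, counted from the reactant at its lowest located minimum, moves by 0.8 kcal/mol when free energy (harmonic, 1 atm) takes the place of electronic energy at B3LYP-D3(BJ)/def2-SVP in the gas phase: the two values count as about the same. With the low modes treated after Grimme, we have a barrier that comes to 1.8 kcal/mol above the reactant at its lowest located minimum, in free energy (low modes after Grimme, 1 atm) at ωB97M-V/def2-TZVP//B3LYP-D3(BJ)/def2-SVP in the gas phase. The other standard state brings a barrier that comes to 1.8 kcal/mol above the reactant at its lowest located minimum, in free energy (harmonic, 1 M) at ωB97M-V/def2-TZVP//B3LYP-D3(BJ)/def2-SVP in the gas phase and a barrier that comes to 1.8 kcal/mol above the reactant at its lowest located minimum, in free energy (low modes after Grimme, 1 M) at ωB97M-V/def2-TZVP//B3LYP-D3(BJ)/def2-SVP in the gas phase.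

Where do we start the count? The minimum at the reactant end of the path is a starting point of its own, and from it we find a barrier that comes to 2.6 kcal/mol above the minimum at the reactant end of the path, in electronic energy at ωB97M-V/def2-TZVP//B3LYP-D3(BJ)/def2-SVP in the gas phase.

Where does the step lead? The path ends at a -63.5 kcal/mol reaction energy between the minima at the two ends of the path, in electronic energy at ωB97M-V/def2-TZVP//B3LYP-D3(BJ)/def2-SVP in the gas phase. The same two minima show a -62.0 kcal/mol reaction energy between the minima at the two ends of the path, in electronic energy at B3LYP-D3(BJ)/def2-SVP in the gas phase. The separated molecules show a -60.7 kcal/mol reaction energy between the separate, relaxed molecules of the two sides, in electronic energy at ωB97M-V/def2-TZVP//B3LYP-D3(BJ)/def2-SVP in the gas phase. The blind forecast of -66.0 kcal/mol for the reaction energy in electronic energy between the separate, relaxed molecules of the two sides at ωB97M-V/def2-TZVP//B3LYP-D3(BJ)/def2-SVP in the gas phase lies 5.3 kcal/mol under the calculated value.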